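I start with the bonds in `C[C:1]#[N+:3][CH-:8]/[C:5](C)=[C:7](/F)[CH3:4]>>C/[CH:1]=[N:3]/[CH:8]=[C:5](/C)[C:7](F)=[CH2:4]`: H4-C4 breaks and H4-C1 forms. The step drawn here, read from left to right, is a [1,6] shift of hydrogen from a methyl group, cis to the dipole on the far carbon of the vinyl group, to the nitrile carbon of a C-vinyl nitrile ylide, giving a 2-azatriene. Now I read the neighbours of the reacting atoms. C4 is a methyl carbon on C7, and C7 also carries the fluorine. C7 is double-bonded to C5, which holds a second methyl group and is joined to C8. C8 is bonded to N3, and N3 is triple-bonded to C1. C1 carries a methyl group of its own and is the carbon that takes H4. So H4 has to cross from one end of the chain C4, C7, C5, C8, N3, C1 to the other. The drawn chain changes as well. C4-C7 rises to a double bond. C5-C8 rises to a double bond. C7-C5 drops to a single bond. C1-N3 drops from a triple to a double bond.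

Where does H4 sit between its two carbons at the saddle point? The optimised structure has 1.43 Å for H4-C1 and 1.32 Å for H4-C4 at the transition state. I note that and move on. How far has each of the two bonds come? I fix my yardstick: by bond order is meant the Wiberg bond order in the IAO basis, by charge the IAO charge, at B3LYP-D3(BJ)/def2-SVP. H4-C4 has covered 44% of the way to its product bond order at the transition state, and H4-C1 has covered 43% of the way to its product bond order. H4-C4 and H4-C1 are about equally far along at the transition state. This is a central transition state.

What about the chain at that point? I read a bond order of 1.25 for C4-C7 at the transition state and a bond order of 1.27 for C5-C8. Beside them stands a bond order of 1.47 for C7-C5. Does the path break into parts? My answer from the calculation: along the path the bonds change in one stage.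

Now the energy. How high is the climb? I settle the terms: the level is ωB97X-D/def2-TZVP//B3LYP-D3(BJ)/def2-SVP in the gas phase, the energies are given in free energy (low modes after Grimme, 1 atm) and a barrier is counted from the reactant at its lowest located minimum, unless something else is named. The calculation gives a barrier that comes to 13.7 kcal/mol above the reactant at its lowest located minimum, in free energy (low modes after Grimme, 1 atm) at ωB97X-D/def2-TZVP//B3LYP-D3(BJ)/def2-SVP in the gas phase. Where does the step end? The computed end point is a -20.1 kcal/mol reaction energy between the reactant and the product, each at its lowest located minimum, in free energy (low modes after Grimme, 1 atm) at ωB97X-D/def2-TZVP//B3LYP-D3(BJ)/def2-SVP in the gas phase.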